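The step `COC[N:2]=[N+:9]=[N-:4].CC(=O)[C:5]#[CH:6]>>COC[n:2]1[n:9][n:4][c:5](C(C)=O)[cH:6]1` has two bonds to make, N2-C6 and N4-C5, and no bond is drawn as breaking. N2 is the azide nitrogen that carries the methoxymethyl group, and N4 is the terminal nitrogen of the azide. On the other partner, C5 carries the acetyl group and C6 is the terminal carbon with its hydrogen. In `COC[n:2]1[cH:6][c:5](C(C)=O)[n:4][n:9]1`, the atoms N2, N9, N4, C5 and C6 make up a five-membered ring, with the methoxymethyl group on N2 and the acetyl group on C5. C6-C5, drawn as a triple bond in `C#CC(C)=O`, stands in that ring, and so do N2-N9 and N9-N4 of the azide.

The step drawn here, read from left to right, is a 1,3-dipolar cycloaddition of an azide to an alkyne.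

At the saddle point the reacting atoms form a ring of five atoms. That saddle point and the minima on both sides were optimised at B3LYP-D3(BJ)/def2-SVP, and each further level discussed here is a single point on those structures. Two questions are open. How high is the barrier at the level of the optimisation, and what reaction energy goes with it? And what does each further level give for these two quantities on the structures already in hand?

Here the level is B3LYP-D3(BJ)/def2-SVP in the gas phase, energies are told in electronic energy and a barrier is measured from the separated molecules, save where something else is named. The saddle point lies at a barrier that comes to 10.0 kcal/mol above the separated molecules, in electronic energy at B3LYP-D3(BJ)/def2-SVP in the gas phase. The step as a whole carries a reaction energy that comes to -79.1 kcal/mol between the separate, relaxed molecules of the two sides, in electronic energy at B3LYP-D3(BJ)/def2-SVP in the gas phase.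

The single points open with PBE0-D3(BJ)/def2-SVP, which keeps the basis set of the optimisation. The calculation arrives at a barrier that comes to 9.4 kcal/mol above the separated molecules, in electronic energy at PBE0-D3(BJ)/def2-SVP//B3LYP-D3(BJ)/def2-SVP in the gas phase. For the whole step there is a reaction energy that comes to -88.6 kcal/mol between the separate, relaxed molecules of the two sides, in electronic energy at PBE0-D3(BJ)/def2-SVP//B3LYP-D3(BJ)/def2-SVP in the gas phase. Against the starting level, in electronic energy in the gas phase, the change from B3LYP-D3(BJ)/def2-SVP to PBE0-D3(BJ)/def2-SVP//B3LYP-D3(BJ)/def2-SVP moves the barrier, counted from the separated molecules, by 0.6 kcal/mol: the two values count as about the same.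

The same functional then appears with a different basis set. The saddle point now stands at a barrier that comes to 12.6 kcal/mol above the separated molecules, in electronic energy at PBE0-D3(BJ)/def2-TZVP//B3LYP-D3(BJ)/def2-SVP in the gas phase. The step carries a reaction energy that comes to -82.0 kcal/mol between the separate, relaxed molecules of the two sides, in electronic energy at PBE0-D3(BJ)/def2-TZVP//B3LYP-D3(BJ)/def2-SVP in the gas phase. Set beside the starting level, in electronic energy in the gas phase, the change from B3LYP-D3(BJ)/def2-SVP to PBE0-D3(BJ)/def2-TZVP//B3LYP-D3(BJ)/def2-SVP raises the barrier, counted from the separated molecules, by 2.6 kcal/mol.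

Another functional, in two basis sets, comes next. The calculation yields a barrier that comes to 13.5 kcal/mol above the separated molecules, in electronic energy at ωB97X-D/def2-SVP//B3LYP-D3(BJ)/def2-SVP in the gas phase. Its counterpart for the whole step is a reaction energy that comes to -86.1 kcal/mol between the separate, relaxed molecules of the two sides, in electronic energy at ωB97X-D/def2-SVP//B3LYP-D3(BJ)/def2-SVP in the gas phase. In electronic energy in the gas phase, the change from B3LYP-D3(BJ)/def2-SVP to ωB97X-D/def2-SVP//B3LYP-D3(BJ)/def2-SVP raises the barrier, counted from the separated molecules, by 3.5 kcal/mol.

With the second basis set, the saddle point lies at a barrier that comes to 15.2 kcal/mol above the separated molecules, in electronic energy at ωB97X-D/6-311+G(d,p)//B3LYP-D3(BJ)/def2-SVP in the gas phase. The step then carries a reaction energy that comes to -79.9 kcal/mol between the separate, relaxed molecules of the two sides, in electronic energy at ωB97X-D/6-311+G(d,p)//B3LYP-D3(BJ)/def2-SVP in the gas phase. In electronic energy in the gas phase, the change from B3LYP-D3(BJ)/def2-SVP to ωB97X-D/6-311+G(d,p)//B3LYP-D3(BJ)/def2-SVP raises the barrier, counted from the separated molecules, by 5.2 kcal/mol.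

One level remains. The calculation arrives at a barrier that comes to 15.6 kcal/mol above the separated molecules, in electronic energy at ωB97M-V/def2-TZVP//B3LYP-D3(BJ)/def2-SVP in the gas phase. For the whole step it finds a reaction energy that comes to -79.0 kcal/mol between the separate, relaxed molecules of the two sides, in electronic energy at ωB97M-V/def2-TZVP//B3LYP-D3(BJ)/def2-SVP in the gas phase. In electronic energy in the gas phase, the change from B3LYP-D3(BJ)/def2-SVP to ωB97M-V/def2-TZVP//B3LYP-D3(BJ)/def2-SVP raises the barrier, counted from the separated molecules, by 5.6 kcal/mol.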